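Two bonds have to be made in `CC(C)O[c:7]1[n:2][n:6][cH:4][n:11][n:3]1.CO[C:10]#[CH:8]>>CO[C:10]1=[CH:8][C@H:4]2[N:6]=[N:2][C@:7]1(OC(C)C)[N:3]=[N:11]2`, C7-C10 and C4-C8, and none has to be broken. The ring of `CC(C)O[c:7]1[n:2][n:6][cH:4][n:11][n:3]1` has six atoms, four of them nitrogen. C7 and C4 are its two carbons, and they stand opposite each other: C7 carries the isopropoxy group and C4 a hydrogen. C10 and C8 are the two carbons of the alkyne: C10 carries the methoxy group and C8 a hydrogen.

What else has to change on the way to the product? C7-N3, C7-N2, N11-C4 and N6-C4 each drops to a single bond. N3-N11 and N2-N6 each rises to a double bond. C10-C8, the triple bond of the alkyne, becomes the double bond of the product. Three bridges then link C7 and C4: one through N2 and N6, one through N3 and N11, one through C10 and C8.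

The step drawn here, read from left to right, is a Diels-Alder reaction of an azine with an alkyne.

Where does the geometry of this step come from? The saddle point and the minima on both sides were optimised at B3LYP-D3(BJ)/def2-SVP in the gas phase. Each other level here is a single point on those geometries.

What does a change of level do to the barrier of this one saddle point? Unless something else is named, barriers are counted from the separated molecules and given in electronic energy, in the gas phase, at B3LYP-D3(BJ)/def2-SVP. The opening case keeps the functional of the geometry and takes another basis set. In electronic energy in the gas phase, the change from B3LYP-D3(BJ)/def2-SVP to B3LYP-D3(BJ)/6-31G(d)//B3LYP-D3(BJ)/def2-SVP lowers the barrier, counted from the separated molecules, by 1.8 kcal/mol. The next level has another functional and another basis set. In electronic energy in the gas phase, the change from B3LYP-D3(BJ)/def2-SVP to PBE0-D3(BJ)/def2-TZVP//B3LYP-D3(BJ)/def2-SVP moves the barrier, counted from the separated molecules, by 0.9 kcal/mol: the two values count as about the same. Two levels remain, with one functional between them, and the one that keeps the basis set of the geometry comes first. In electronic energy in the gas phase, the change from B3LYP-D3(BJ)/def2-SVP to ωB97X-D/def2-SVP//B3LYP-D3(BJ)/def2-SVP raises the barrier, counted from the separated molecules, by 3.9 kcal/mol. The last level has that same functional with another basis set. In electronic energy in the gas phase, the change from B3LYP-D3(BJ)/def2-SVP to ωB97X-D/def2-TZVP//B3LYP-D3(BJ)/def2-SVP raises the barrier, counted from the separated molecules, by 8.0 kcal/mol.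

How high does the barrier stand at each level? Taken in the order of the shifts, with the geometry's own level at the head, with the saddle point and the minima on both sides kept as optimised at B3LYP-D3(BJ)/def2-SVP, the barrier in electronic energy above the separated molecules in the gas phase comes to 11.6 kcal/mol at B3LYP-D3(BJ)/def2-SVP, 9.8 kcal/mol at B3LYP-D3(BJ)/6-31G(d), 12.5 kcal/mol at PBE0-D3(BJ)/def2-TZVP, 15.5 kcal/mol at ωB97X-D/def2-SVP and 19.6 kcal/mol at ωB97X-D/def2-TZVP.

What of the energy between the two sides of the step? The last question takes the levels in the same order, again with the geometry's own level at the head. The calculation finds a reaction energy of -41.3 kcal/mol in electronic energy between the separate, relaxed molecules of the two sides at B3LYP-D3(BJ)/def2-SVP in the gas phase. Next comes a reaction energy of -44.2 kcal/mol in electronic energy between the separate, relaxed molecules of the two sides at B3LYP-D3(BJ)/6-31G(d)//B3LYP-D3(BJ)/def2-SVP in the gas phase. Then stands a reaction energy of -45.6 kcal/mol in electronic energy between the separate, relaxed molecules of the two sides at PBE0-D3(BJ)/def2-TZVP//B3LYP-D3(BJ)/def2-SVP in the gas phase. The fourth entry is a reaction energy of -43.9 kcal/mol in electronic energy between the separate, relaxed molecules of the two sides at ωB97X-D/def2-SVP//B3LYP-D3(BJ)/def2-SVP in the gas phase. The series closes with a reaction energy of -39.0 kcal/mol in electronic energy between the separate, relaxed molecules of the two sides at ωB97X-D/def2-TZVP//B3LYP-D3(BJ)/def2-SVP in the gas phase.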